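`C[C:7]#[N+:5][O-:6].CC(=O)/[CH:4]=[CH:8]/N(C)C`

I start with the ring. Five atoms take part: C7, N5 and O6 from `C[C:7]#[N+:5][O-:6]`, C4 and C8 from `CC(=O)/[CH:4]=[CH:8]/N(C)C`. At the saddle point these reacting atoms form a ring of five.

I read the bonds off the drawing. C7-C4 forms. O6-C8 forms. C7-N5 is drawn triple in the starting molecule and double in `CC(=O)[C@@H:4]1[C:7](C)=[N:5][O:6][C@H:8]1N(C)C`. C4-C8 drops to a single bond. C4 carries the acetyl group, C8 the dimethylamino group, C7 a methyl group. The oxygen O6 ends up next to the carbon that bears the nitrogen substituent.

That settles what happens. Now the height. How high is the saddle point? And which number do I mean when I say that? One saddle point, many ways of quoting it. I fix a convention and then vary one thing at a time: the level is ωB97M-V/def2-TZVP//B3LYP-D3(BJ)/def2-SVP in the gas phase and the energies are given in electronic energy, unless something else is named; a barrier is counted from the separated molecules.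

Under that convention the calculation finds a barrier of 8.9 kcal/mol in electronic energy above the separated molecules at ωB97M-V/def2-TZVP//B3LYP-D3(BJ)/def2-SVP in the gas phase.

Now I change what is counted, step by step. What does zero-point energy do? Computed, it is a barrier of 10.1 kcal/mol in electronic energy with zero-point energy above the separated molecules at ωB97M-V/def2-TZVP//B3LYP-D3(BJ)/def2-SVP in the gas phase. Next the enthalpy. Here I get a barrier of 9.2 kcal/mol in enthalpy above the separated molecules at ωB97M-V/def2-TZVP//B3LYP-D3(BJ)/def2-SVP in the gas phase.

Two molecules become one, and I ask how the number responds. The harmonic treatment yields a barrier of 22.8 kcal/mol in free energy (harmonic, 1 atm) above the separated molecules at ωB97M-V/def2-TZVP//B3LYP-D3(BJ)/def2-SVP in the gas phase. As a shift, going from electronic energy to free energy (harmonic, 1 atm) at B3LYP-D3(BJ)/def2-SVP in the gas phase raises the barrier, counted from the separated molecules, by 13.9 kcal/mol.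

What about the treatment of the low modes? With that choice the saddle point stands at a barrier of 22.9 kcal/mol in free energy (low modes after Grimme, 1 atm) above the separated molecules at ωB97M-V/def2-TZVP//B3LYP-D3(BJ)/def2-SVP in the gas phase.

The standard state comes next. For a dissolved species, the standard state is a fixed reference concentration, in place of a reference pressure. Changing to it leaves me with a barrier of 21.0 kcal/mol in free energy (low modes after Grimme, 1 M) above the separated molecules at ωB97M-V/def2-TZVP//B3LYP-D3(BJ)/def2-SVP in the gas phase.

Now I change the level, keeping the geometries. Side by side, on the geometries optimised at B3LYP-D3(BJ)/def2-SVP, the saddle point's and those of the minima on both sides, the barrier in electronic energy above the separated molecules in the gas phase comes to 5.1 kcal/mol at B3LYP-D3(BJ)/def2-SVP, 7.5 kcal/mol at B3LYP-D3(BJ)/def2-TZVP, 9.1 kcal/mol at ωB97X-D/def2-SVP and 8.9 kcal/mol at ωB97M-V/def2-TZVP. Against the geometry's own level I note two shifts. With the other basis set, going from B3LYP-D3(BJ)/def2-SVP to B3LYP-D3(BJ)/def2-TZVP//B3LYP-D3(BJ)/def2-SVP, in electronic energy in the gas phase, raises the barrier, counted from the separated molecules, by 2.4 kcal/mol. With the other functional, going from B3LYP-D3(BJ)/def2-SVP to ωB97X-D/def2-SVP//B3LYP-D3(BJ)/def2-SVP, in electronic energy in the gas phase, raises the barrier, counted from the separated molecules, by 4.0 kcal/mol.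

The medium is left. What does a continuum do to this barrier? For toluene, going from the gas phase to a conductor-like polarizable continuum model of toluene at B3LYP-D3(BJ)/def2-SVP, in electronic energy, raises the barrier, counted from the separated molecules, by 1.7 kcal/mol, and going from the gas phase to the SMD (solvation model based on density) continuum model of toluene at B3LYP-D3(BJ)/def2-SVP, in electronic energy, raises the barrier, counted from the separated molecules, by 3.3 kcal/mol. For acetonitrile, going from the gas phase to a conductor-like polarizable continuum model of acetonitrile at B3LYP-D3(BJ)/def2-SVP, in electronic energy, raises the barrier, counted from the separated molecules, by 3.2 kcal/mol, and going from the gas phase to the SMD (solvation model based on density) continuum model of acetonitrile at B3LYP-D3(BJ)/def2-SVP, in electronic energy, raises the barrier, counted from the separated molecules, by 3.8 kcal/mol.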